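Take the reaction `c1ccc([N+:4]#[C-:7])nc1.CS[c:5]1[n:2][n:6][c:3](SC)[n:10][n:8]1>>CS[C@@:5]12[C:7](=[N:4]c3ccccn3)[C@@:3](SC)([N:6]=[N:2]1)[N:10]=[N:8]2` and name the bonds that have to be made and broken: C7-C5 forms, C7-C3 forms, and no bond breaks as drawn.

What do you have on the left? The isocyanide `[C-:7]#[N+:4]c1ccccn1` has C7 as its terminal carbon, and N4 carries the pyridine ring. The tetrazine `CS[c:5]1[n:2][n:6][c:3](SC)[n:10][n:8]1` is a six-membered ring in which C5 and C3 stand opposite each other, each bearing a methylthio group. Where does C7 end up? It is bonded to both C5 and C3, so C7 bridges the ring. C7-N4 is drawn triple on the left and double on the right. C5-N2, C5-N8, C3-N6 and N10-C3 each drop to a single bond, and N6-N2 and N8-N10 each rise to a double bond. As drawn, from left to right, this step is a [4+1] cycloaddition of an isocyanide to a 1,2,4,5-tetrazine.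

The saddle point and the minima on both sides were optimised at B3LYP-D3(BJ)/def2-SVP, and each further level is a single point on those structures. So what can you ask? How high is the barrier at each level, and what does the reaction energy come to? Here the level is B3LYP-D3(BJ)/def2-SVP in the gas phase, energies are told in electronic energy and a barrier is measured from the separated molecules, save where something else is named. The calculation gives a 15.3 kcal/mol barrier in electronic energy above the separated molecules at B3LYP-D3(BJ)/def2-SVP in the gas phase. The first single point yields a 22.9 kcal/mol barrier in electronic energy above the separated molecules at B3LYP/def2-SVP//B3LYP-D3(BJ)/def2-SVP in the gas phase. The next one brings a 19.7 kcal/mol barrier in electronic energy above the separated molecules at ωB97M-V/def2-TZVP//B3LYP-D3(BJ)/def2-SVP in the gas phase.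

Now look at the two ends of the step. On the geometry's own level you get a reaction energy that comes to -2.1 kcal/mol in electronic energy between the separate, relaxed molecules of the two sides at B3LYP-D3(BJ)/def2-SVP in the gas phase. The first single point has a reaction energy that comes to 7.9 kcal/mol in electronic energy between the separate, relaxed molecules of the two sides at B3LYP/def2-SVP//B3LYP-D3(BJ)/def2-SVP in the gas phase. From the other single point comes a reaction energy that comes to -4.7 kcal/mol in electronic energy between the separate, relaxed molecules of the two sides at ωB97M-V/def2-TZVP//B3LYP-D3(BJ)/def2-SVP in the gas phase.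

Back to the barrier, then. What does the dispersion term do to it? At B3LYP-D3(BJ)/def2-SVP, in electronic energy, the D3(BJ) dispersion term lowers the barrier, counted from the separated molecules, by 7.6 kcal/mol. And what separates the remaining level from the geometry's own? Set against B3LYP-D3(BJ)/def2-SVP, ωB97M-V/def2-TZVP//B3LYP-D3(BJ)/def2-SVP raises the barrier, counted from the separated molecules, by 4.4 kcal/mol; both barriers are in electronic energy in the gas phase.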